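The groups around the reacting atoms can be read off the drawn step `c1c2c(n(c1)[C@@H](C)CC)cc(C1[C@H]3[C@@H](C(=O)N(C)C=1)N(C=C3)[C:9](=[O:4])[O:5][C:1]([CH3:8])(C)C)cc2>>c12ccc(cc1n([C@@H](C)CC)cc2)C1=CN(C(=O)[C@@H]2[C@H]1C=CN2[C:9](=[O:5])[OH:4])C.[CH2:8]=[C:1](C)C`. The carbonyl carbon C9 is bonded to a ring nitrogen and carries the carbonyl oxygen O4 and the oxygen O5. O5 bears C1, the quaternary carbon of the tert-butyl group, and C8 is one of the three methyl carbons on C1. The nitrogen of the carbamate sits in a five-membered ring, and a carbon-carbon double bond lies next to it in that ring. In kind, the step is a loss of isobutene from a tert-butyl carbamate. One bond forms, O4-H8, and two break, O5-C1 and C8-H8. H8 is bonded to C8 in the reactant and to O4 in the product. C9-O4 becomes single, C9-O5 turns into a double bond, and C1-C8 turns into a double bond. In what comes below, the Wiberg bond orders were computed with GFN2-xTB. What lengths do O5-C1, C8-H8 and O4-H8 take at the saddle point, and what bond orders do they and the three bonds around them show there? In the reactant the calculation finds an O5-C1 distance of 1.46 Å at the start of the path and C8-H8 measuring 1.09 Å at the start of the path. The product structure has an O4-H8 separation of 0.98 Å at the end of the path. The saddle point places these atoms at 1.39 Å for O4-H8 and 2.19 Å for O5-C1 and 1.26 Å for C8-H8 at the saddle. The breaking carbon-oxygen bond shows a bond order of 0.20 for O5-C1. For the hydrogen, the computed values are a bond order of 0.54 for C8-H8 and a bond order of 0.29 for O4-H8. Around C9 stand a bond order of 1.34 for C9-O4 and a bond order of 1.45 for C9-O5. C1 and C8 are joined with a bond order of 1.37 for C1-C8. How high does the barrier lie, and where does the step come out? The origin of both energies and geometries is the neural network potential OrbMol v2. The potential was fitted to ωB97M-V with def2-TZVPD. Electronic energies were corrected by a small network taught on like steps at the potential's target DFT level. The zero is the minimum on the reactant side, in gas-phase electronic energy. The computation finds a 41.7 kcal/mol barrier. The step as a whole comes with an energy change of 12.1 kcal/mol, between the path's two minima, the products staying together as one complex. A single starting conformer stands behind the barrier. Electronic energies contain no zero-point energy, while a hydrogen moves in this step.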